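Start by reading what sits on and next to the reacting atoms in this drawing: `O=C1NC[CH2:6][CH2:2][NH:5]1>>O=C(NC[CH3:6])[NH+:5]=[CH-:2]`. The bonds that change in this step: a carbon-hydrogen bond forms, a carbon-carbon bond breaks, a carbon-hydrogen bond breaks and a carbon-nitrogen single bond becomes a double bond; the members of its class, steps that start from one molecule, drawn from two public data sets and recomputed here, share this pattern. The class takes in which changing bonds share an atom and leaves out all else in a structure; in size the members go up to 10 non-hydrogen atoms.

What is the starting molecule? It is a six-membered cyclic urea: the ring holds a carbonyl carbon flanked by two nitrogens, and a chain of three methylene carbons links those nitrogens. Which atoms react? C2 is the methylene bonded to N5; it carries H2 and a second hydrogen, and its other ring neighbour is C6. C6 is a methylene too, and its other neighbour is the third methylene of the chain, the one bonded to the other ring nitrogen. N5 carries one hydrogen and is bonded to the carbonyl carbon.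

What changes between these atoms? C2-C6 breaks, and the ring opens. C2-H2 breaks and C6-H2 forms. N5-C2 rises to a double bond. At the saddle point, three of the four named atoms form a ring, and the fourth lies outside it.

And what is new in the product? You now have an open chain. C6 is a terminal methyl group, the end of an ethyl group on the other nitrogen. N5 bears a formal positive charge along with its hydrogen, and C2, with one hydrogen, bears a formal negative charge.

The two barriers told here count from the minimum at the reactant end of the path; in this class one molecule passes through the saddle point; all at B3LYP-D3(BJ)/def2-SVP in the gas phase, the geometries and harmonic frequencies too. A barrier with zero-point energy is the electronic barrier plus the change in the energy that vibrations retain at absolute zero. This step's barrier goes from 86.0 kcal/mol in electronic energy to 81.8 kcal/mol with zero-point energy: by -4.2 kcal/mol. Four in five of 89 counted steps of the class show a correction from -5.6 kcal/mol to -4.2 kcal/mol, median -5.0 kcal/mol; this step's correction lies at the upper end of that range. With only the electronic barrier of a further step in hand: take off 5.0 kcal/mol, keep 0.8 kcal/mol as margin; at least four of five counted steps lay inside. Here: 86.0 kcal/mol less 5.0 kcal/mol leaves 81.0 kcal/mol, against 81.8 kcal/mol computed: 0.8 kcal/mol apart, inside the margin.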